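`[CH2:7]=[N+:2]=[N-:6].CS(=O)(=O)[C:4](C)=[CH2:9]`

Five atoms make up the ring of reacting atoms at the saddle point: C7, N2 and N6 of the diazo compound `[CH2:7]=[N+:2]=[N-:6]`, and C4 and C9 of the vinyl sulfone `CS(=O)(=O)[C:4](C)=[CH2:9]`. As drawn, the three-atom partner carries a formal positive charge on N2 and a formal negative charge on N6, with the methylene end C7 at one terminus and N6 at the other. In the alkene, C4 bears both a methyl group and the methylsulfonyl group, while C9 is an unsubstituted methylene carbon. Two bonds form in the step: C7-C4 is a new bond, and N6-C9 is a new bond. C7-N2 drops to a single bond and C4-C9 drops to a single bond. The product `CC1(S(C)(=O)=O)CN=NC1` is a five-membered heterocycle in which the two nitrogen atoms are joined by a double bond and the carbon atom holding the sulfonyl group has four non-hydrogen neighbours.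

The saddle point and the minima on both sides of it were optimised at B3LYP-D3(BJ)/def2-SVP in the gas phase; each of the four further levels enters as a single point on those geometries. Two questions are open for this case. By how much does the barrier differ when one of these levels takes the place of the geometry's own? And what values result? For the convention, what follows is electronic energy at B3LYP-D3(BJ)/def2-SVP in the gas phase wherever nothing else is named, with each barrier counted from the separated molecules.

The shifts come before the values, with the levels sharing the first functional name taken ahead of the others. Set against B3LYP-D3(BJ)/def2-SVP, B3LYP/6-31G(d)//B3LYP-D3(BJ)/def2-SVP raises the barrier, counted from the separated molecules, by 8.3 kcal/mol, both in electronic energy in the gas phase (this shift includes the effect of dropping the dispersion correction). With the dispersion term kept in the name, set against B3LYP-D3(BJ)/def2-SVP, B3LYP-D3(BJ)/6-31G(d)//B3LYP-D3(BJ)/def2-SVP moves the barrier, counted from the separated molecules, by 0.1 kcal/mol, which counts as about the same, both in electronic energy in the gas phase. Turning to the other functional name, set against B3LYP-D3(BJ)/def2-SVP, M06-2X/6-311+G(d,p)//B3LYP-D3(BJ)/def2-SVP raises the barrier, counted from the separated molecules, by 3.5 kcal/mol, both in electronic energy in the gas phase. For the remaining level, set against B3LYP-D3(BJ)/def2-SVP, M06-2X/def2-TZVP//B3LYP-D3(BJ)/def2-SVP raises the barrier, counted from the separated molecules, by 6.4 kcal/mol, both in electronic energy in the gas phase.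

What is shown concerns this one saddle point and these five levels only. As for the barriers themselves, with the saddle point and the minima on both sides kept as optimised at B3LYP-D3(BJ)/def2-SVP, the barrier in electronic energy above the separated molecules in the gas phase comes to 5.2 kcal/mol at B3LYP-D3(BJ)/def2-SVP, 13.5 kcal/mol at B3LYP/6-31G(d), 5.3 kcal/mol at B3LYP-D3(BJ)/6-31G(d), 8.7 kcal/mol at M06-2X/6-311+G(d,p) and 11.6 kcal/mol at M06-2X/def2-TZVP.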